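On the azide `N#Cc1cccc([N:7]=[N+:2]=[N-:4])c1`, the substituted nitrogen N7 carries a benzene ring, and that ring bears a cyano group meta to N7. N7 is singly bonded to its ring carbon and doubly bonded to the central nitrogen N2, which has a formal positive charge. N2 is doubly bonded in turn to the terminal nitrogen N4, which has a formal negative charge and carries no substituent. The alkene `C[C:3]([N+](=O)[O-])=[CH2:6]` has a double bond between C3 and C6. C3 carries two groups, a methyl group and a nitro group attached through its nitrogen, and C6 is an unsubstituted methylene end. The ends of the three-nitrogen chain of the azide meet the two alkene carbons, and two bonds form: N7-C3 joins the two substituted atoms, and N4-C6 joins the two unsubstituted ones. In the same step, N7-N2 drops to a single bond and C3-C6 drops to a single bond. The product `C[C@:3]1([N+](=O)[O-])[N:7](c2cccc(C#N)c2)[N:2]=[N:4][CH2:6]1` holds a ring of five atoms, in the sequence N7, N2, N4, C6, C3, with a double bond between N2 and N4. None of these ring atoms carries a formal charge in the product. N7 is now singly bonded to three partners: N2, C3 and the carbon of the benzene ring, which stays on this nitrogen with its cyano group meta to N7. C3 has become a ring carbon with four different partners, namely N7, C6, the methyl group and the nitro group, and the product is drawn as one of its two mirror-image forms. C6 is a ring methylene between C3 and N4. A card of this reaction's class is counted over 47 reactions that we have computed ourselves, each with a path that joins its two ends; each is, as drawn, a 1,3-dipolar cycloaddition of an azide to an alkene; all of them are computed here along the path that bonds the substituted carbon of the alkene to the substituted nitrogen of the azide, and pair an azide with a 1,1-disubstituted alkene. A barrier counts from the separated molecules; all energies are electronic, at ωB97M-V/def2-TZVP//B3LYP-D3(BJ)/def2-SVP in the gas phase. From 16.1 kcal/mol to 21.1 kcal/mol run the middle eight tenths of the card's barriers; the median of all is 18.1 kcal/mol. As an estimate for a member left out, the median of the others has a mean absolute error of 2.1 kcal/mol; for 57% of the members it lies within two kcal/mol. The card's estimate for this reaction, made without it, comes to 18.3 kcal/mol. Computed for this reaction itself, the barrier is 17.9 kcal/mol. That lies inside the span of the card's middle eight tenths. The estimate is 0.4 kcal/mol too high; this miss is smaller than the card's mean error, 2.1 kcal/mol. At the saddle point, N7-C3: between 2.15 Å and 2.27 Å in eight of ten of the card's reactions, 2.20 Å by the card's estimate, 2.19 Å in the calculation; N4-C6: between 1.99 Å and 2.12 Å in eight of ten of the card's reactions, 2.06 Å by the card's estimate, 1.99 Å in the calculation. As judged by how far its bonds have changed, the saddle point is early.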